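`C=[C:9]=[CH:3][C:6](N)(N)[N:1](C)C`

Start with the ring of four reacting atoms at the saddle point: N1, C6, C3 and C9, and you will find every changing bond on its edge. Which molecule holds those atoms? Here is the step as drawn: `C=[C:9]=[CH:3][C:6](N)(N)[N:1](C)C>>C=[C:9]([CH:3]=[C:6](N)N)[N:1](C)C`. This step is classed by the bonds that change in it: a carbon-nitrogen bond forms, a carbon-nitrogen bond breaks, a carbon-carbon single bond becomes a double bond and a carbon-carbon double bond becomes a single bond; the other members are steps that start from one molecule, taken from two public data sets and computed anew, that share this pattern. For the class it counts which bonds change and which of them share an atom, nothing else in the molecule; no member has more than 9 non-hydrogen atoms.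

What do you have on the left? You have one neutral, open-chain molecule. A methylene end is double-bonded to C9, C9 is double-bonded to C3, and C3 carries one hydrogen and a single bond to C6. C6 is a saturated carbon with three nitrogens on it: two amino groups and N1, the nitrogen of a dimethylamino group. Which bonds change? N1-C6 breaks, and N1-C9 is the new bond. C9-C3 drops to a single bond, and C6-C3 rises to a double bond. What is new on the right? You now have an isomer of the reactant in which C9 bears N1 beside the methylene end and C3, C3 bears its hydrogen and the double bond to C6, and C6 bears the two amino groups as its only nitrogens.

The two barriers told here count from the minimum at the reactant end of the path; in this class one molecule passes through the saddle point; all at B3LYP-D3(BJ)/def2-SVP in the gas phase, the geometries and harmonic frequencies too. Zero-point energy is what a molecule's vibrations keep at absolute zero; a barrier takes in its change from starting point to saddle point. A correction of -1.3 kcal/mol leads from this step's barrier of 31.0 kcal/mol in electronic energy to 29.7 kcal/mol with zero-point energy. Four in five of 165 counted steps of the class show a correction from -2.9 kcal/mol to -1.1 kcal/mol, median -1.8 kcal/mol; this step's correction lies inside that range. An estimate for a further step of the class: its electronic barrier with 1.8 kcal/mol taken off, give or take 1.1 kcal/mol; at least four counted steps in five bear that out. Checked on this step itself: 29.2 kcal/mol from the rule, 29.7 kcal/mol from the calculation, a distance of 0.5 kcal/mol, inside the margin.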